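How high is the barrier of the step below, and on what does the quoted number depend?

The ring of atoms in which the bonds change has six members in the reaction `C[C:3]([O:4][C@H:9](C1CCCC1)[CH:1]=[CH2:8])=[NH:5]>>C[C:3](=[O:4])[NH:5][CH2:8]/[CH:1]=[CH:9]/C1CCCC1`: O4, C3, N5, C8, C1 and C9, in that order around it. At the saddle point this ring is a chair. As drawn, from left to right, this step is a [3,3]-sigmatropic rearrangement of an allylic imidate to an amide (the Overman type).

Reading the two structures, N5-C8 forms and O4-C9 breaks. C3-O4 rises to a double bond, and N5-C3 drops to a single bond. C9-C1 rises to a double bond, and C1-C8 drops to a single bond. A methyl group stands on C3, and a five-membered carbon ring stands on C9.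

How high is the saddle point? How does its height respond to the kind of energy quoted? From which point is the count made? And where does the step lead?

Unless something else is named, an energy here is an electronic energy at ωB97M-V/def2-TZVP on geometries from B3LYP-D3(BJ)/def2-SVP in the gas phase and a barrier is counted from the reactant at its lowest located minimum. Starting from the bare electronic energy, the step has a barrier of 39.6 kcal/mol above the reactant at its lowest located minimum, in electronic energy at ωB97M-V/def2-TZVP//B3LYP-D3(BJ)/def2-SVP in the gas phase.

Zero-point energy is the next term on the ladder. With it, the calculation places the step at a barrier of 38.3 kcal/mol above the reactant at its lowest located minimum, in electronic energy with zero-point energy at ωB97M-V/def2-TZVP//B3LYP-D3(BJ)/def2-SVP in the gas phase. Written as a shift, the barrier, counted from the reactant at its lowest located minimum, falls by 1.3 kcal/mol when electronic energy with zero-point energy takes the place of electronic energy at B3LYP-D3(BJ)/def2-SVP in the gas phase.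

The enthalpy of activation is the difference in enthalpy between the transition state and the reactant, with zero-point and thermal energy added to the electronic energy of each. This step has a barrier of 38.0 kcal/mol above the reactant at its lowest located minimum, in enthalpy at ωB97M-V/def2-TZVP//B3LYP-D3(BJ)/def2-SVP in the gas phase. Here too there is a shift: the barrier, counted from the reactant at its lowest located minimum, falls by 1.6 kcal/mol when enthalpy takes the place of electronic energy at B3LYP-D3(BJ)/def2-SVP in the gas phase.

Free energy with harmonic modes comes next, and it gives a barrier of 38.8 kcal/mol above the reactant at its lowest located minimum, in free energy (harmonic, 1 atm) at ωB97M-V/def2-TZVP//B3LYP-D3(BJ)/def2-SVP in the gas phase. As a shift, the barrier, counted from the reactant at its lowest located minimum, moves by 0.8 kcal/mol when free energy (harmonic, 1 atm) takes the place of electronic energy at B3LYP-D3(BJ)/def2-SVP in the gas phase: the two values count as about the same.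

The treatment of the low modes is the next choice. The calculation now yields a barrier of 38.7 kcal/mol above the reactant at its lowest located minimum, in free energy (low modes after Grimme, 1 atm) at ωB97M-V/def2-TZVP//B3LYP-D3(BJ)/def2-SVP in the gas phase. Put as a shift, the barrier, counted from the reactant at its lowest located minimum, moves by 0.9 kcal/mol when free energy (low modes after Grimme, 1 atm) takes the place of electronic energy at B3LYP-D3(BJ)/def2-SVP in the gas phase: the two values count as about the same.

The standard state is the last choice on the ladder. The harmonic treatment then gives a barrier of 38.8 kcal/mol above the reactant at its lowest located minimum, in free energy (harmonic, 1 M) at ωB97M-V/def2-TZVP//B3LYP-D3(BJ)/def2-SVP in the gas phase. The treatment of the low modes after Grimme gives a barrier of 38.7 kcal/mol above the reactant at its lowest located minimum, in free energy (low modes after Grimme, 1 M) at ωB97M-V/def2-TZVP//B3LYP-D3(BJ)/def2-SVP in the gas phase.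

From where is the barrier counted? The minimum at the reactant end of the path is a starting point of its own, and from it the step has a barrier of 39.6 kcal/mol above the minimum at the reactant end of the path, in electronic energy at ωB97M-V/def2-TZVP//B3LYP-D3(BJ)/def2-SVP in the gas phase.

Where does the step lead? The step has a reaction energy that comes to -14.7 kcal/mol between the minima at the two ends of the path, in electronic energy at ωB97M-V/def2-TZVP//B3LYP-D3(BJ)/def2-SVP in the gas phase. The calculation also gives a reaction energy that comes to -17.5 kcal/mol between the minima at the two ends of the path, in electronic energy at B3LYP-D3(BJ)/def2-SVP in the gas phase.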